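`C[C:5](C)=[CH:2][C:1](O)=[C:3](N)N`

Two methyl groups stand on C5, two amino groups on C3, a hydroxyl group on C1 and one hydrogen on C2 in the reaction `C[C:5](C)=[CH:2][C:1](O)=[C:3](N)N>>C[C:5]1(C)[CH:2]=[C:1](O)[C:3]1(N)N`. The steps classed with this one are steps that start from one molecule, taken from a public data set and computed anew; they share one pattern of bonds with it: a carbon-carbon bond forms, a carbon-carbon single bond becomes a double bond and two carbon-carbon double bonds become single bonds. Of a structure only the changing bonds, and which of them have an atom in common, decide on membership; 10 non-hydrogen atoms is the largest member's size.

What is the reactant? It is an open-chain diene whose four chain carbons run C5, C2, C1, C3. C5-C2 and C1-C3 are drawn as its two double bonds, with C1-C2 as the single bond between them. C3 and C5 are the two ends of the diene, and each carries a pair of like groups.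

Which bonds change? C3-C5 forms, joining the two ends of the diene. C1-C3 drops to a single bond, C5-C2 drops to a single bond, and C1-C2 rises to a double bond. At the saddle point the reacting atoms form a ring of four atoms.

What does the product hold that the reactant lacks? It holds a four-membered carbon ring, a cyclobutene closed by the new bond. C3 and C5 are now its two neighbouring saturated ring carbons, C3 bearing two amino groups and C5 two methyl groups. C1 bears the hydroxyl group at one end of the ring double bond, and C2 its hydrogen at the other.

Gas phase, electronic energies, barriers from the minimum at the reactant end of the path; the geometries come from B3LYP-D3(BJ)/def2-SVP.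

At M06-2X/def2-TZVP this step's barrier is 44.7 kcal/mol, at ωB97M-V/def2-TZVP 43.0 kcal/mol: a move by -1.7 kcal/mol. That move has a median of -1.5 kcal/mol in its class (388 steps computed alike) and runs from -1.9 kcal/mol to -1.1 kcal/mol in eight of ten: this step lies inside that span. For a next step of this class computed alike, add the class's median to its barrier at M06-2X/def2-TZVP and allow 0.4 kcal/mol either way for the barrier at ωB97M-V/def2-TZVP: the sum lay that near in eight of ten or more of the steps counted. This step's own barriers, 44.7 kcal/mol at M06-2X/def2-TZVP and 43.0 kcal/mol at ωB97M-V/def2-TZVP, differ by 1.7 kcal/mol; the sum with the median, 43.2 kcal/mol, is 0.2 kcal/mol off, within the allowance. This step is itself among the 388 steps counted.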